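Look at what sits on the ring in this step: `C[C@H:9]1[C:2](c2cccc(C#N)c2)=[CH:6][CH2:4][S:1]1(=O)=O>>C/[CH:9]=[C:2](/c1cccc(C#N)c1)[CH:6]=[CH2:4].O=[S:1]=O`. C9 carries a methyl group and is bonded to the sulfur S1, which bears two oxygens. Its neighbour C2 carries the phenyl ring with the cyano group, and C2 is double-bonded to C6. C6 holds one hydrogen and is bonded to C4, a methylene carbon, and C4 is bonded to S1, which closes the ring.

On the right of the arrow the sulfur has left with both its oxygens, and the methyl group and the cyano-bearing ring stay where they were. C9-S1 breaks and C4-S1 breaks. C9-C2 rises to a double bond, C6-C4 rises to a double bond, and C2-C6 drops to a single bond. As drawn, from left to right, this step is a cheletropic loss of sulfur dioxide from a 3-sulfolene to a diene.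

When I read a barrier in a paper, I look for the level beside it. A barrier is always a barrier at some level. Here the saddle point and the minima on both sides of it were optimised at B3LYP-D3(BJ)/def2-SVP in the gas phase. The two other levels, PBE0-D3(BJ)/def2-TZVP and ωB97X-D/6-311+G(d,p), are single points on those geometries. What does each of them do to the barrier of this one saddle point? How high does that barrier stand at each level? And how far apart are the two ends of the path?

Energies are given in electronic energy at B3LYP-D3(BJ)/def2-SVP in the gas phase, unless something else is named, and a barrier is counted from the minimum at the reactant end of the path. Taking the levels in turn, going from B3LYP-D3(BJ)/def2-SVP to PBE0-D3(BJ)/def2-TZVP//B3LYP-D3(BJ)/def2-SVP, in electronic energy in the gas phase, raises the barrier, counted from the minimum at the reactant end of the path, by 12.6 kcal/mol. For the remaining level, going from B3LYP-D3(BJ)/def2-SVP to ωB97X-D/6-311+G(d,p)//B3LYP-D3(BJ)/def2-SVP, in electronic energy in the gas phase, raises the barrier, counted from the minimum at the reactant end of the path, by 9.5 kcal/mol.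

Now for the barriers themselves. In the calculation, with the saddle point and the minima on both sides kept as optimised at B3LYP-D3(BJ)/def2-SVP, the barrier in electronic energy above the minimum at the reactant end of the path in the gas phase comes to 23.1 kcal/mol at B3LYP-D3(BJ)/def2-SVP, 35.7 kcal/mol at PBE0-D3(BJ)/def2-TZVP and 32.6 kcal/mol at ωB97X-D/6-311+G(d,p).

That leaves the two ends of the path, the ring on the left of the arrow and the products on the right. The optimised minima give a reaction energy of 2.5 kcal/mol in electronic energy between the minima at the two ends of the path at B3LYP-D3(BJ)/def2-SVP in the gas phase. Next comes a reaction energy of 21.3 kcal/mol in electronic energy between the minima at the two ends of the path at PBE0-D3(BJ)/def2-TZVP//B3LYP-D3(BJ)/def2-SVP in the gas phase. Last stands a reaction energy of 9.6 kcal/mol in electronic energy between the minima at the two ends of the path at ωB97X-D/6-311+G(d,p)//B3LYP-D3(BJ)/def2-SVP in the gas phase.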